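For `[H]/N=[C:6](/[C:7](=C)/[N:3]=[CH:2]/O)[NH2:8]>>N=[C:6]=[NH:8].C=[C:7]=[N:3][CH2:2]O`, how high is the barrier, and what happens to that number at other levels of theory?

Start with the bonds. C2-H8 has to form, N8-H8 has to break, and C6-C7 has to break, and that last cut is what splits the molecule in two. Three other bonds change as drawn: C6-N8 rises to a double bond, C7-N3 rises to a double bond, and C2-N3 drops to a single bond. Read as a whole, H8 passes from N8 to C2. C6 leaves with N8 and its other nitrogen, while C7, N3 and C2 stay joined in the second product. At the saddle point the reacting atoms C2, H8, N8, C6, C7 and N3 form a ring of six atoms.

That saddle point and the minima on both sides were optimised at B3LYP-D3(BJ)/def2-SVP in gas phase. Each other level here is a single point on those structures. Two questions are open. How high is the barrier at the geometry's own level? And what do the other levels give for the same saddle point?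

For the energies, barriers are counted from the minimum at the reactant end of the path; unless something else is named they are given in electronic energy, in the gas phase, at B3LYP-D3(BJ)/def2-SVP. On the first question, the calculation finds a barrier in electronic energy above the minimum at the reactant end of the path at B3LYP-D3(BJ)/def2-SVP in the gas phase that comes to 84.6 kcal/mol. The step also carries a reaction energy of 35.4 kcal/mol in electronic energy between the minima at the two ends of the path at B3LYP-D3(BJ)/def2-SVP in the gas phase.

What about B3LYP/def2-SVP, the same basis set with the dispersion term left out? That single point yields a barrier in electronic energy above the minimum at the reactant end of the path at B3LYP/def2-SVP//B3LYP-D3(BJ)/def2-SVP in the gas phase that comes to 84.8 kcal/mol. For the two products it yields a reaction energy of 33.6 kcal/mol in electronic energy between the minima at the two ends of the path at B3LYP/def2-SVP//B3LYP-D3(BJ)/def2-SVP in the gas phase. At B3LYP-D3(BJ)/def2-SVP, in electronic energy, the D3(BJ) dispersion term moves the barrier, counted from the minimum at the reactant end of the path, by 0.2 kcal/mol, which counts as about the same.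

And M06-2X/def2-TZVP, where functional and basis set both change? This single point delivers a barrier in electronic energy above the minimum at the reactant end of the path at M06-2X/def2-TZVP//B3LYP-D3(BJ)/def2-SVP in the gas phase that comes to 89.3 kcal/mol. Beside it stands a reaction energy of 33.4 kcal/mol in electronic energy between the minima at the two ends of the path at M06-2X/def2-TZVP//B3LYP-D3(BJ)/def2-SVP in the gas phase. Set against B3LYP-D3(BJ)/def2-SVP, M06-2X/def2-TZVP//B3LYP-D3(BJ)/def2-SVP raises the barrier, counted from the minimum at the reactant end of the path, by 4.8 kcal/mol, both in electronic energy in the gas phase.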